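`CC(=O)[N-:1]/[N+:3](C)=[N:2]/C.N#CC[CH:6]=[CH2:9]`

The ring of atoms in which the bonds change has five members, N1, N3, N2, C9 and C6, and the step that closes it is drawn as `CC(=O)[N-:1]/[N+:3](C)=[N:2]/C.N#CC[CH:6]=[CH2:9]>>CC(=O)[N:1]1[N:3](C)[N:2](C)[CH2:9][C@@H:6]1CC#N`. The step drawn here, read from left to right, is a 1,3-dipolar cycloaddition of an azimine to an alkene. Reading the drawing, N2-C9 forms and N1-C6 forms, while C9-C6 drops to a single bond and N2-N3 drops to a single bond. In the reactant chain N1 carries the formal negative charge and N3 the formal positive charge, and the product ring carries neither. The acetyl group stays on N1, one methyl group stays on each of N2 and N3, and the cyanomethyl group stays on C6, with its cyano group untouched. C9 starts as the bare methylene end of the alkene. With cyanomethyl as the reference group, the transition state has the exo shape.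

A chemist planning this reaction asks for one number, the barrier, and soon finds several. How high is the climb? Where does the count start? How far does the figure move from one method to another, and what happens once a solvent surrounds the molecules?

To fix the terms, unless something else is named, barriers are counted from the separated molecules and given in electronic energy, in the gas phase, at ωB97M-V/def2-TZVP//B3LYP-D3(BJ)/def2-SVP. The two partners face a 12.4 kcal/mol barrier at ωB97M-V/def2-TZVP//B3LYP-D3(BJ)/def2-SVP in the gas phase, in electronic energy, above the separated molecules.

The same saddle point also carries an 18.8 kcal/mol barrier at ωB97M-V/def2-TZVP//B3LYP-D3(BJ)/def2-SVP in the gas phase, in electronic energy, above the complex of the two partners. The distance between the two zeros comes next, on the method that built the structures. Counted from the complex of the two partners the barrier in electronic energy at B3LYP-D3(BJ)/def2-SVP in the gas phase is 9.3 kcal/mol higher than counted from the separated molecules. The depth of the complex is no sharp number here: in a double-zeta basis close partners borrow each other's basis functions, and that lowers both the complex and the transition state by a few kcal/mol against the separated molecules.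

So much for the starting point; the method is the next thing to vary. Keeping the structures of the saddle point and of the minima on both sides as B3LYP-D3(BJ)/def2-SVP gave them, the barrier in electronic energy above the separated molecules in the gas phase is 5.4 kcal/mol at B3LYP-D3(BJ)/def2-SVP, 5.3 kcal/mol at B3LYP-D3(BJ)/6-31G(d), 12.7 kcal/mol at M06-2X/def2-TZVP, 7.9 kcal/mol at ωB97X-D/def2-SVP and 12.4 kcal/mol at ωB97M-V/def2-TZVP. Now each method goes against the one that built the structures. Changing only the basis set comes first: with B3LYP-D3(BJ)/def2-SVP as the reference, B3LYP-D3(BJ)/6-31G(d)//B3LYP-D3(BJ)/def2-SVP moves the barrier, counted from the separated molecules, by no more than 0.1 kcal/mol, in electronic energy in the gas phase: the two values count as about the same. Two other methods come next. With B3LYP-D3(BJ)/def2-SVP as the reference, M06-2X/def2-TZVP//B3LYP-D3(BJ)/def2-SVP gives a barrier, counted from the separated molecules, that is 7.3 kcal/mol higher, in electronic energy in the gas phase, and with B3LYP-D3(BJ)/def2-SVP as the reference, ωB97X-D/def2-SVP//B3LYP-D3(BJ)/def2-SVP gives a barrier, counted from the separated molecules, that is 2.5 kcal/mol higher, in electronic energy in the gas phase.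

The last question is the solvent, and two solvents are on hand, each with two continuum models. For the first, the barrier, counted from the separated molecules, rises by 2.0 kcal/mol on the way from the gas phase into a conductor-like polarizable continuum model of toluene, at B3LYP-D3(BJ)/def2-SVP, in electronic energy, and the barrier, counted from the separated molecules, moves by 1.0 kcal/mol on the way from the gas phase into the SMD (solvation model based on density) continuum model of toluene, at B3LYP-D3(BJ)/def2-SVP, in electronic energy: the two values count as about the same. For the second, the barrier, counted from the separated molecules, rises by 3.7 kcal/mol on the way from the gas phase into a conductor-like polarizable continuum model of acetonitrile, at B3LYP-D3(BJ)/def2-SVP, in electronic energy, and the barrier, counted from the separated molecules, rises by 3.0 kcal/mol on the way from the gas phase into the SMD (solvation model based on density) continuum model of acetonitrile, at B3LYP-D3(BJ)/def2-SVP, in electronic energy.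

That leaves the product, `CC(=O)N1[C@@H](CC#N)CN(C)N1C`, where the step leads. The step has a reaction energy of -29.5 kcal/mol at B3LYP-D3(BJ)/def2-SVP in the gas phase, in electronic energy, between the minima at the two ends of the path. The path shows a reaction energy of -34.1 kcal/mol at ωB97M-V/def2-TZVP//B3LYP-D3(BJ)/def2-SVP in the gas phase, in electronic energy, between the minima at the two ends of the path.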